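This case concerns a single open-chain molecule, taken here at the reactant end of the path. The reaction as drawn, with labels on the reacting atoms, is `NC(=O)[C:5](CCCC/[CH:6]=[CH:2]/[CH:4]=[CH2:8])=[CH2:7]>>NC(=O)[C@@:5]12CCCC[C@H:6]1[CH:2]=[CH:4][CH2:8][CH2:7]2`. The step drawn here, read from left to right, is an intramolecular Diels-Alder reaction.

Read from the left, C5 carries a primary amide group and is double-bonded to the terminal methylene carbon C7. A chain of four methylene groups runs from C5 to C6. C6 is double-bonded to C2, C2 is singly bonded to C4, and C4 is double-bonded to the terminal carbon C8. Both unsaturated ends belong to one molecule, so no second partner enters. Two bonds form, C8-C7 and C6-C5. As drawn, C4-C2 rises to a double bond, and C8-C4, C2-C6 and C7-C5 each drops to a single bond.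

The molecule drawn on the right holds two six-membered rings that share one bond. One of them passes through C5, C6, C2, C4, C8 and C7 and keeps a double bond between C2 and C4. The other closes through the four methylene groups of the chain. The amide group stays on C5.

What the drawings leave open, the calculation has to supply. Energies are given in electronic energy at B3LYP-D3(BJ)/def2-SVP in the gas phase, unless something else is named, and a barrier is counted from the minimum at the reactant end of the path. Bond orders are Wiberg bond orders in the IAO basis.

The atoms to watch along the path are the two pairs that have to meet, C8 with C7 and C6 with C5. In the calculation, at 26% of the stretch of the path in which the bonds change the electronic energy at B3LYP-D3(BJ)/def2-SVP in the gas phase is 14.3 kcal/mol above the minimum at the reactant end of the path, with C8-C7 at 2.39 Å (bond order 0.18), C6-C5 at 2.58 Å (0.11).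

Where does the transition state lie? The transition state comes at 43% of the stretch of the path in which the bonds change. Judged by how far the bond changes have come, the transition state is early. Its computed shape is trans: the two rings meet at a reacting carbon-carbon bond, and at the saddle point the two atoms on its carbons that lie in neither ring are on opposite sides of that bond, so the ring fusion is trans. The non-reacting carbonyl group on C5 is s-trans, with its oxygen on the side of its bond to C5 away from the double bond C7-C5.

How high does the transition state stand? The calculation gives a 17.6 kcal/mol barrier in electronic energy above the minimum at the reactant end of the path at B3LYP-D3(BJ)/def2-SVP in the gas phase. Beside that value stands a 23.0 kcal/mol barrier in electronic energy above the minimum at the reactant end of the path at ωB97M-V/def2-TZVP//B3LYP-D3(BJ)/def2-SVP in the gas phase. The path has a single stage.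

The pairs C8 with C7 and C6 with C5 are read once more on the product side of the saddle point. There, at 76% of the stretch of the path in which the bonds change the electronic energy at B3LYP-D3(BJ)/def2-SVP in the gas phase is 2.1 kcal/mol below the minimum at the reactant end of the path, with C8-C7 at 1.70 Å (bond order 0.91), C6-C5 at 2.10 Å (0.67). The point at 76% of that stretch is not the path's end: its energy stands 29.7 kcal/mol above the minimum at the product end of the path. The step as a whole has a reaction energy in electronic energy between the minima at the two ends of the path at B3LYP-D3(BJ)/def2-SVP in the gas phase that comes to -31.8 kcal/mol.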